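Three bonds are at stake in `CC(C)(C1CC1)[C:6]#[CH:4].C[S:3][OH:9]>>CC(C)(C1CC1)[C:6](=[CH2:4])[S@:3](C)=[O:9]`: C4-H9 and C6-S3 have to be made, and O9-H9 has to be broken. H9 passes from O9 to the terminal alkyne carbon C4, while S3 attaches to the inner alkyne carbon C6.

The sulfur partner `C[S:3][OH:9]` stays the same and meets two alkynes. One is `[CH:4]#[C:6]C(C)(C)C1CC1`, with a cyclopropyl group. The other is `[CH:4]#[C:6]C(C)(C)c1cccc(Cl)c1`, with a 3-chlorophenyl group. The varied group stands on the carbon that carries the two methyl groups, and that carbon is bonded to C6. The group therefore sits on no reacting atom: one carbon lies between it and C6, an atom that gains a bond to S3.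

How high is the barrier with each group? And what does each transition state look like around the reacting atoms?

Energies are given in electronic energy at ωB97M-V/def2-TZVP//B3LYP-D3(BJ)/def2-SVP in the gas phase, unless something else is named, and a barrier is counted from the separated molecules. Setting the two alkynes side by side in the calculation, going from the 3-chlorophenyl member to the cyclopropyl member raises the barrier in electronic energy above the separated molecules at ωB97M-V/def2-TZVP//B3LYP-D3(BJ)/def2-SVP in the gas phase by 4.3 kcal/mol, from 9.5 kcal/mol to 13.8 kcal/mol.

Now to the transition states, where bond orders are Wiberg bond orders in the IAO basis and charges are IAO charges, at B3LYP-D3(BJ)/def2-SVP. The varied group stands one carbon from C6. The bond to ask about to begin with is C6-S3: how long is it in each structure, and what charges do C6 and S3 carry? Then comes the travelling hydrogen: how far is H9 from O9 and from C4, and what charges sit on these three atoms? Across the pair, the two members are about the same in the C4-H9 distance, the C6-S3 distance, the O9-H9 distance, the charge on C4, the charge on C6, the charge on S3, the charge on O9 and the charge on H9, all at the transition state.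

Within each structure, how do the two bonds to H9 compare? In the calculation, at the transition state of the cyclopropyl member, O9-H9 and C4-H9 are about equally far along, and at the transition state of the 3-chlorophenyl member, O9-H9 and C4-H9 are about equally far along. Where does each saddle point stand along its path? The transition state of the cyclopropyl member is early, while the transition state of the 3-chlorophenyl member is central.

Where does the step end? The products are `[CH2:4]=[C:6]([S@:3](C)=[O:9])C(C)(C)C1CC1` for the cyclopropyl group and `[CH2:4]=[C:6]([S@@:3](C)=[O:9])C(C)(C)c1cccc(Cl)c1` for the 3-chlorophenyl group, each with sulfur on C6 and a methylene end at C4. The reaction energy in electronic energy between the separate, relaxed molecules of the two sides at ωB97M-V/def2-TZVP//B3LYP-D3(BJ)/def2-SVP in the gas phase for the cyclopropyl member, -27.1 kcal/mol, is higher than that for the 3-chlorophenyl member, -30.9 kcal/mol.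

One further pair of barriers closes the comparison: the barrier in electronic energy above the separated molecules at B3LYP-D3(BJ)/def2-SVP in the gas phase for the 3-chlorophenyl member, 3.2 kcal/mol, is lower than that for the cyclopropyl member, 7.4 kcal/mol.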